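`O=[N+]([O-])/[CH:1]=[CH:9]/[CH:5]=[CH2:6].O=C/[CH:2]=[CH:4]/C(F)(F)F`

What has to change for these two molecules to become one? Two bonds must be made: C6-C2 forms and C1-C4 forms. None is marked as breaking. Inside the diene `O=[N+]([O-])/[CH:1]=[CH:9]/[CH:5]=[CH2:6]`, C6-C5 drops to a single bond and C9-C1 drops to a single bond, while C5-C9 rises to a double bond. In the partner `O=C/[CH:2]=[CH:4]/C(F)(F)F`, C2-C4 drops to a single bond. The nitro group stands on C1, the trifluoromethyl group on C4, the aldehyde group on C2, and C6 is a plain methylene end. The product `O=C[C@@H:2]1[CH2:6][CH:5]=[CH:9][C@H:1]([N+](=O)[O-])[C@H:4]1C(F)(F)F` is a six-membered carbocycle that keeps one double bond.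

What does the saddle point look like? The reacting atoms form a ring of six atoms there, the approach is endo, and the diene is s-cis. That structure, and the minima on both sides of it, were optimised at B3LYP-D3(BJ)/def2-SVP in the gas phase. Every other level named below is a single point on those geometries.

Now the sceptic's question: how high is the barrier, and how much does the answer depend on who is asked? Before any energy is quoted, the convention must be fixed: energies are given in electronic energy at B3LYP-D3(BJ)/def2-SVP in the gas phase, unless something else is named, and a barrier is counted from the separated molecules.

What does keeping the method and changing only the basis set do? In the calculation, set against B3LYP-D3(BJ)/def2-SVP, B3LYP-D3(BJ)/def2-TZVP//B3LYP-D3(BJ)/def2-SVP raises the barrier, counted from the separated molecules, by 6.9 kcal/mol, both in electronic energy in the gas phase.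

What of a different method with its own basis set? Here, set against B3LYP-D3(BJ)/def2-SVP, M06-2X/6-311+G(d,p)//B3LYP-D3(BJ)/def2-SVP raises the barrier, counted from the separated molecules, by 4.6 kcal/mol, both in electronic energy in the gas phase.

Two range-separated methods remain to be asked. For the one that keeps the basis set of the geometry, set against B3LYP-D3(BJ)/def2-SVP, ωB97X-D/def2-SVP//B3LYP-D3(BJ)/def2-SVP raises the barrier, counted from the separated molecules, by 4.2 kcal/mol, both in electronic energy in the gas phase. For the other, set against B3LYP-D3(BJ)/def2-SVP, ωB97M-V/def2-TZVP//B3LYP-D3(BJ)/def2-SVP raises the barrier, counted from the separated molecules, by 7.9 kcal/mol, both in electronic energy in the gas phase.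

With the shifts known, what are the heights themselves? The starting value is a 9.4 kcal/mol barrier in electronic energy above the separated molecules at B3LYP-D3(BJ)/def2-SVP in the gas phase. The same saddle point then shows a 16.3 kcal/mol barrier in electronic energy above the separated molecules at B3LYP-D3(BJ)/def2-TZVP//B3LYP-D3(BJ)/def2-SVP in the gas phase. Next comes a 14.0 kcal/mol barrier in electronic energy above the separated molecules at M06-2X/6-311+G(d,p)//B3LYP-D3(BJ)/def2-SVP in the gas phase. The fourth answer is a 13.6 kcal/mol barrier in electronic energy above the separated molecules at ωB97X-D/def2-SVP//B3LYP-D3(BJ)/def2-SVP in the gas phase. The fifth is a 17.3 kcal/mol barrier in electronic energy above the separated molecules at ωB97M-V/def2-TZVP//B3LYP-D3(BJ)/def2-SVP in the gas phase.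

And what lies on the far side of the saddle point, once the ring is closed? The geometry's own level yields a reaction energy of -46.8 kcal/mol in electronic energy between the separate, relaxed molecules of the two sides at B3LYP-D3(BJ)/def2-SVP in the gas phase. In the same order of levels, the product side stands at a reaction energy of -35.3 kcal/mol in electronic energy between the separate, relaxed molecules of the two sides at B3LYP-D3(BJ)/def2-TZVP//B3LYP-D3(BJ)/def2-SVP in the gas phase. Then comes a reaction energy of -48.3 kcal/mol in electronic energy between the separate, relaxed molecules of the two sides at M06-2X/6-311+G(d,p)//B3LYP-D3(BJ)/def2-SVP in the gas phase. After it stands a reaction energy of -55.0 kcal/mol in electronic energy between the separate, relaxed molecules of the two sides at ωB97X-D/def2-SVP//B3LYP-D3(BJ)/def2-SVP in the gas phase. The remaining single points give a reaction energy of -47.1 kcal/mol in electronic energy between the separate, relaxed molecules of the two sides at ωB97M-V/def2-TZVP//B3LYP-D3(BJ)/def2-SVP in the gas phase.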